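Let us start with what stands on the board. The diene `[CH2:1]=[CH:5][C:8](=[CH2:7])S(C)(=O)=O` carries a methylsulfonyl group on C8, one of its two inner carbons; C5 is the other inner carbon, and C1 and C7 are the methylene ends. The partner `[CH2:2]=[CH2:4]` has nothing but hydrogens on C2 and C4. C1-C2 forms and C7-C4 forms, and the product `CS(=O)(=O)[C:8]1=[CH:5][CH2:1][CH2:2][CH2:4][CH2:7]1` is a ring of six carbons. C5-C8 rises to a double bond, while C1-C5, C8-C7 and C2-C4 each drop to a single bond. The sulfonyl group ends up on one carbon of the ring's double bond.

What would one say from the drawing alone? The forecaster reasoned that an alkene without substituents offers no polarization between the partners, so that the barrier should lie close to that of the unsubstituted parent reaction. It reasoned that the sulfonyl group pulls density out of the diene, and it expected this to push the barrier somewhat above the parent value. For the reaction energy the forecaster argued that two pi bonds are traded for two sigma bonds, and that the release of energy should be about that of the parent case.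

Now we need a convention: what follows is electronic energy at ωB97M-V/def2-TZVP on geometries from B3LYP-D3(BJ)/def2-SVP in the gas phase wherever nothing else is named, with each barrier counted from the separated molecules. For the saddle point, where the reacting atoms form a ring of six, we get a barrier in electronic energy above the separated molecules at ωB97M-V/def2-TZVP//B3LYP-D3(BJ)/def2-SVP in the gas phase that comes to 17.1 kcal/mol. On that height, the blind forecast of 26.0 kcal/mol for the barrier in electronic energy above the separated molecules at ωB97M-V/def2-TZVP//B3LYP-D3(BJ)/def2-SVP in the gas phase was 8.9 kcal/mol too high. Across the whole step the calculation finds a -52.4 kcal/mol reaction energy in electronic energy between the separate, relaxed molecules of the two sides at ωB97M-V/def2-TZVP//B3LYP-D3(BJ)/def2-SVP in the gas phase. The blind forecast of -38.0 kcal/mol for the reaction energy in electronic energy between the separate, relaxed molecules of the two sides at ωB97M-V/def2-TZVP//B3LYP-D3(BJ)/def2-SVP in the gas phase was 14.4 kcal/mol too high.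

That was one way of quoting the barrier, and the same saddle point allows others. We walk through the kinds of energy. With the vibrational ground level included we have a barrier in electronic energy with zero-point energy above the separated molecules at ωB97M-V/def2-TZVP//B3LYP-D3(BJ)/def2-SVP in the gas phase that comes to 19.3 kcal/mol. The enthalpy of activation is the difference in heat content between saddle point and starting point, thermal terms included. Here it appears as a barrier in enthalpy above the separated molecules at ωB97M-V/def2-TZVP//B3LYP-D3(BJ)/def2-SVP in the gas phase that comes to 18.2 kcal/mol. The next kind is the free energy, and there going from electronic energy to free energy (harmonic, 1 atm) at B3LYP-D3(BJ)/def2-SVP in the gas phase raises the barrier, counted from the separated molecules, by 13.1 kcal/mol. Treating the low modes after Grimme and moving to the other standard state, we arrive at a barrier in free energy (low modes after Grimme, 1 M) above the separated molecules at ωB97M-V/def2-TZVP//B3LYP-D3(BJ)/def2-SVP in the gas phase that comes to 28.8 kcal/mol.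

What remains is the question from where we count. The two partners form a complex on the way in, and from that zero the computed structure shows a barrier in electronic energy above the complex of the two partners at ωB97M-V/def2-TZVP//B3LYP-D3(BJ)/def2-SVP in the gas phase that comes to 18.8 kcal/mol.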